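`C[C:6](C)=[N+:7](C(F)F)[BH3-:3]>>C[CH:6](C)[N:7](C(F)F)[BH2:3]`

`C[C:6](C)=[N+:7](C1CC1)[BH3-:3]>>C[CH:6](C)[N:7](C1CC1)[BH2:3]`

The two reactions shown share their class: either one, taken from left to right as drawn, is a hydride shift from boron to carbon in the Lewis adduct of a borane and an imine.

One group differs between the two reactions: a difluoromethyl group in the difluoromethyl member, a cyclopropyl group in the cyclopropyl member. The left-hand side of each reaction is a charged-pair adduct: N7 carries a formal plus charge and is doubly bonded to C6, which bears two methyl groups. N7 is also bonded to B3, which carries a formal minus charge and three hydrogens, H3 among them. The right-hand side of each is a neutral molecule: the former H3 now sits on C6, which with its two methyl groups makes an isopropyl group on N7, and B3 bears two hydrogens. In both members the H3-C6 bond is new, the B3-H3 bond is lost, and C6-N7 drops to a single bond. On each side the changed group is bonded to N7, an atom of C6-N7, and N7 is bonded to both C6 and B3.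

The four numbers rest on the structures optimised at B3LYP-D3(BJ)/def2-SVP; right-hand side less left-hand side, taken between the reactant and the product, each at its lowest located minimum: that is either member's reaction energy; lower means more negative or less positive, and a lower member is named only where the two differ by more than 1.0 kcal/mol; what is compared throughout is the electronic reaction energy in the gas phase.

The difluoromethyl member has a reaction energy of -28.8 kcal/mol at B3LYP/def2-SVP, the cyclopropyl member one of -24.2 kcal/mol: a difference of 4.6 kcal/mol, and the difluoromethyl member lies lower.

At B3LYP-D3(BJ)/def2-SVP the reaction energy of the difluoromethyl member is -28.8 kcal/mol and that of the cyclopropyl member -24.1 kcal/mol; the difluoromethyl member's reaction energy is the lower of the two, by 4.7 kcal/mol.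

On paper, the cyclopropyl member's reaction forwards and the difluoromethyl member's backwards add up to an exchange, whose energy is the cyclopropyl member's reaction energy less the difluoromethyl member's.

The step from B3LYP/def2-SVP to B3LYP-D3(BJ)/def2-SVP changes the reaction energy of the difluoromethyl member by 0.0 kcal/mol and that of the cyclopropyl member by +0.1 kcal/mol; the difference reads +4.6 kcal/mol at B3LYP/def2-SVP and +4.7 kcal/mol at B3LYP-D3(BJ)/def2-SVP and so changes by 0.1 kcal/mol.

In this class, where 130 pairs of 95 reactions are counted, one reaction energy shifts by 0.3 kcal/mol and a pair's difference by 0.2 kcal/mol (median sizes); in eight pairs out of ten the difference changes by 0.5 kcal/mol at most; ranking is possible at B3LYP/def2-SVP for 83 pairs: at B3LYP-D3(BJ)/def2-SVP the ranking comes out the same in 78, opposite in none, too close to call in 5; this pair was itself counted for the class.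

On a further pair from this class, no correction is applied: the difference at B3LYP/def2-SVP is taken over at B3LYP-D3(BJ)/def2-SVP, and eight times out of ten that misses by 0.5 kcal/mol or less; of the 83 ranked pairs the ranking survives in 78; single reaction energies are shifted more, but less than twice as much: 0.3 kcal/mol against 0.2 kcal/mol in the median; the accuracy of either level is not what these counts test.

For this pair the rule is off by 0.1 kcal/mol, a miss within the 0.5 kcal/mol that covers eight pairs in ten; the difluoromethyl member stays the lower member, at B3LYP/def2-SVP and at B3LYP-D3(BJ)/def2-SVP.

How often such an estimate holds was counted on some computed cases of the class; for further cases it may hold less often.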